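`O=[c:3]1[o:5][n:9][c:1](-[c:4]2ccc(C3CC3)o2)[o:6]1`

Let us start with what the drawing hands us. We have a five-membered ring that holds one carbon with an exocyclic carbonyl oxygen and a second carbon bearing a furan. C1 carries the furan through C4, and it is also bonded to N9 and O6. C3 carries the carbonyl oxygen and sits between O5 and O6, while O5 is joined to N9. Out on the furan, across the ring oxygen from C4, sits a cyclopropyl group.

Now we write the whole step on the board: `O=[c:3]1[o:5][n:9][c:1](-[c:4]2ccc(C3CC3)o2)[o:6]1>>O=[C:3]=[O:5].c1c[c:4]([N:9]=[C:1]=[O:6])oc1C1CC1`.

The step drawn here, read from left to right, is a loss of carbon dioxide from a dioxazolone to an isocyanate (the Lossen type).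

Let us read the labels across the arrow. C4-N9 forms, C4-C1 breaks, N9-O5 breaks and C3-O6 breaks. C1-O6 rises to a double bond, and O5-C3 rises to a double bond. So the furan carbon C4 moves from C1 to N9, and C3 departs with O5 and its carbonyl oxygen as carbon dioxide.

What should this cost, judged from the structures alone? The forecaster reasoned that the electron-rich furyl carbon would migrate readily. It reasoned that the weak nitrogen-oxygen bond would lower the cost of starting the fragmentation. The forecaster expected the cyclopropyl group to help slightly as a mild donor. And the overall energy? The forecaster expected a strongly downhill step, with carbon dioxide and two strong cumulated double bonds made from a ring with a weak nitrogen-oxygen bond.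

Now we need a convention for the height of the climb. What follows is electronic energy at ωB97M-V/def2-TZVP on geometries from B3LYP-D3(BJ)/def2-SVP in the gas phase, with each barrier counted from the reactant at its lowest located minimum, wherever nothing else is named.

We begin with the bare saddle point, which stands at a 43.1 kcal/mol barrier at ωB97M-V/def2-TZVP//B3LYP-D3(BJ)/def2-SVP in the gas phase, in electronic energy, above the reactant at its lowest located minimum. The blind forecast of 30.0 kcal/mol for the barrier in electronic energy above the reactant at its lowest located minimum at ωB97M-V/def2-TZVP//B3LYP-D3(BJ)/def2-SVP in the gas phase proved 13.1 kcal/mol too low.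

Let us walk along the kinds of energy. Zero-point energy comes on the board next, as a 40.3 kcal/mol barrier at ωB97M-V/def2-TZVP//B3LYP-D3(BJ)/def2-SVP in the gas phase, in electronic energy with zero-point energy, above the reactant at its lowest located minimum. Enthalpy gives a 40.9 kcal/mol barrier at ωB97M-V/def2-TZVP//B3LYP-D3(BJ)/def2-SVP in the gas phase, in enthalpy, above the reactant at its lowest located minimum. Free energy gives a 39.4 kcal/mol barrier at ωB97M-V/def2-TZVP//B3LYP-D3(BJ)/def2-SVP in the gas phase, in free energy (harmonic, 1 atm), above the reactant at its lowest located minimum.

The treatment of low modes after Grimme places each vibration's entropy between that of a harmonic oscillator and that of a free rotor, with softer vibrations sitting nearer the rotor, while zero-point energy and enthalpy stay harmonic. That treatment gives a 39.6 kcal/mol barrier at ωB97M-V/def2-TZVP//B3LYP-D3(BJ)/def2-SVP in the gas phase, in free energy (low modes after Grimme, 1 atm), above the reactant at its lowest located minimum. For the other standard state we write a 39.4 kcal/mol barrier at ωB97M-V/def2-TZVP//B3LYP-D3(BJ)/def2-SVP in the gas phase, in free energy (harmonic, 1 M), above the reactant at its lowest located minimum and a 39.6 kcal/mol barrier at ωB97M-V/def2-TZVP//B3LYP-D3(BJ)/def2-SVP in the gas phase, in free energy (low modes after Grimme, 1 M), above the reactant at its lowest located minimum.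

And where does the count begin? A second zero gives us a 42.3 kcal/mol barrier at ωB97M-V/def2-TZVP//B3LYP-D3(BJ)/def2-SVP in the gas phase, in electronic energy, above the minimum at the reactant end of the path.

Now, where does the step lead? The path ends with a -41.1 kcal/mol reaction energy at ωB97M-V/def2-TZVP//B3LYP-D3(BJ)/def2-SVP in the gas phase, in electronic energy, between the minima at the two ends of the path. Beside it stands a -45.3 kcal/mol reaction energy at B3LYP-D3(BJ)/def2-SVP in the gas phase, in electronic energy, between the minima at the two ends of the path. Then comes a -38.6 kcal/mol reaction energy at ωB97M-V/def2-TZVP//B3LYP-D3(BJ)/def2-SVP in the gas phase, in electronic energy, between the separate, relaxed molecules of the two sides. The blind forecast of -45.0 kcal/mol for the reaction energy in electronic energy between the separate, relaxed molecules of the two sides at ωB97M-V/def2-TZVP//B3LYP-D3(BJ)/def2-SVP in the gas phase proved 6.4 kcal/mol too low.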